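What does it cost to make one new bond to a methyl carbon while the old one goes? Let us put the step on the board: `c12c(C)cc3OCc3c2Oc2c(OC1=O)c(C)c1COC(c1[c:9]2[O-:6])=O.[CH3:8][Br:4]>>c1(C)cc2OCc2c2Oc3c(c(c4COC(=O)c4[c:9]3[O:6][CH3:8])C)OC(c12)=O.[Br-:4]`

In kind, the step is a displacement of halide from an alkyl halide by an aryloxide.

We call the large anion the substrate and its partner the bromomethane. Let us read the drawing slowly. O6 stands on C9 and carries the formal negative charge. C9 is a ring carbon; one of its ring neighbours bears the carbonyl carbon of an ester group, and the other bears an ether oxygen. C8 carries three hydrogens and Br4, and nothing else. On the right, C8 is a methyl group on O6, and bromide stands alone. One bond forms, O6-C8, and one breaks, C8-Br4.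

That leaves us with some open questions. How long are these two bonds at the transition state? How do the three reacting atoms line up there? Which partner gives up electrons? And how large is the barrier?

Let us begin with the reactant side, where the bromomethane has C8-Br4 of length 1.96 Å at the reactant end. The saddle point shows lengths of 1.98 Å for O6-C8 and 2.41 Å for C8-Br4 in the transition structure. On the product side we find O6-C8 measuring 1.45 Å at the product end. For the line of atoms, the optimised structure has O6-C8-Br4 at 175° at the saddle point.

Lengths alone leave us wanting a second measure, and we need one convention for it: GFN2-xTB yielded charges and Wiberg bond orders. The saddle point carries a bond order of 0.33 for O6-C8 at the transition state, beside a bond order of 0.57 for C8-Br4. What about the bond that ties O6 to the ring? Here we read a bond order of 1.41 for C9-O6.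

Now the electrons: which way does charge go between the partners? In the calculation, the substrate has given up charge at the transition state, and the bromomethane has taken up charge at the transition state.

That brings us back to our opening question and to the cost. For the energies, barriers start from the partners' complex, in gas-phase electronic energy, save where noted. Both energies and geometries were taken from a neural network potential, OrbMol v2. For this step we arrive at a barrier of 16.6 kcal/mol. The barrier rests on a single initial conformer. The potential imitates ωB97M-V in def2-TZVPD.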